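Two bonds form in `O=[N+]([O-])[c:7]1nc[cH:9][n:3][n:4]1.C[Si](C)(C)C[C:5]#[CH:8]>>C[Si](C)(C)C[c:5]1[c:7]([N+](=O)[O-])nc[cH:9][cH:8]1.[N:3]#[N:4]`, C7-C5 and C9-C8, and two break, C7-N4 and N3-C9. C7 carries the nitro group and C5 the trimethylsilylmethyl group, and N3 and N4 leave as `N#N`. What kind of step is this, and does anything stop between the two ends of its path?

The step drawn here, read from left to right, is a Diels-Alder reaction of a triazine or pyridazine with an alkyne in which dinitrogen leaves in the same kinetic step. From the saddle point the path followed at this level leads down to the aromatic ring and dinitrogen and passes the bicyclic adduct's geometry without stopping at a minimum.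

How high, then, is the saddle point? From here on, unless something else is named, barriers are counted from the separated molecules and given in electronic energy, in the gas phase, at ωB97M-V/def2-TZVP//B3LYP-D3(BJ)/def2-SVP. The calculation finds a barrier of 19.8 kcal/mol above the separated molecules, in electronic energy at ωB97M-V/def2-TZVP//B3LYP-D3(BJ)/def2-SVP in the gas phase.

Does that number stay put from one kind of energy to the next? Zero-point energy is the first addition. This saddle point then carries a barrier of 20.9 kcal/mol above the separated molecules, in electronic energy with zero-point energy at ωB97M-V/def2-TZVP//B3LYP-D3(BJ)/def2-SVP in the gas phase.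

Enthalpy is the next question. The same saddle point shows a barrier of 20.1 kcal/mol above the separated molecules, in enthalpy at ωB97M-V/def2-TZVP//B3LYP-D3(BJ)/def2-SVP in the gas phase. Set beside the bare electronic energy, the barrier, counted from the separated molecules, moves by 0.3 kcal/mol when enthalpy takes the place of electronic energy at B3LYP-D3(BJ)/def2-SVP in the gas phase: the two values count as about the same.

What does free energy do? The saddle point stands at a barrier of 35.5 kcal/mol above the separated molecules, in free energy (harmonic, 1 atm) at ωB97M-V/def2-TZVP//B3LYP-D3(BJ)/def2-SVP in the gas phase. Counted as a shift, the barrier, counted from the separated molecules, rises by 15.7 kcal/mol when free energy (harmonic, 1 atm) takes the place of electronic energy at B3LYP-D3(BJ)/def2-SVP in the gas phase.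

How are the soft vibrations treated? The treatment of low modes after Grimme places the entropy of each vibration between that of a harmonic oscillator and that of a free rotor, closer to the rotor the softer the vibration, while zero-point energy and enthalpy stay harmonic. With this treatment the calculation arrives at a barrier of 35.8 kcal/mol above the separated molecules, in free energy (low modes after Grimme, 1 atm) at ωB97M-V/def2-TZVP//B3LYP-D3(BJ)/def2-SVP in the gas phase. As a shift, the barrier, counted from the separated molecules, rises by 16.0 kcal/mol when free energy (low modes after Grimme, 1 atm) takes the place of electronic energy at B3LYP-D3(BJ)/def2-SVP in the gas phase.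

One choice remains here, the standard state. The harmonic treatment now yields a barrier of 33.6 kcal/mol above the separated molecules, in free energy (harmonic, 1 M) at ωB97M-V/def2-TZVP//B3LYP-D3(BJ)/def2-SVP in the gas phase. Its shift is this: the barrier, counted from the separated molecules, rises by 13.8 kcal/mol when free energy (harmonic, 1 M) takes the place of electronic energy at B3LYP-D3(BJ)/def2-SVP in the gas phase. The treatment after Grimme yields a barrier of 33.9 kcal/mol above the separated molecules, in free energy (low modes after Grimme, 1 M) at ωB97M-V/def2-TZVP//B3LYP-D3(BJ)/def2-SVP in the gas phase. Here too, the barrier, counted from the separated molecules, rises by 14.1 kcal/mol when free energy (low modes after Grimme, 1 M) takes the place of electronic energy at B3LYP-D3(BJ)/def2-SVP in the gas phase.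

What do other levels make of the same structures? On the geometries optimised at B3LYP-D3(BJ)/def2-SVP, the saddle point's and those of the minima on both sides, the barrier in electronic energy above the separated molecules in the gas phase comes to 11.2 kcal/mol at B3LYP-D3(BJ)/def2-SVP, 17.5 kcal/mol at B3LYP-D3(BJ)/def2-TZVP, 19.3 kcal/mol at ωB97X-D/6-311+G(d,p), 16.0 kcal/mol at ωB97X-D/def2-SVP and 19.8 kcal/mol at ωB97M-V/def2-TZVP.

How does each compare with the level of the geometries themselves? Taking the levels in turn, from B3LYP-D3(BJ)/def2-SVP to B3LYP-D3(BJ)/def2-TZVP//B3LYP-D3(BJ)/def2-SVP the barrier, counted from the separated molecules, rises by 6.3 kcal/mol; both barriers are in electronic energy in the gas phase. Next, from B3LYP-D3(BJ)/def2-SVP to ωB97X-D/def2-SVP//B3LYP-D3(BJ)/def2-SVP the barrier, counted from the separated molecules, rises by 4.8 kcal/mol; both barriers are in electronic energy in the gas phase. And from B3LYP-D3(BJ)/def2-SVP to ωB97X-D/6-311+G(d,p)//B3LYP-D3(BJ)/def2-SVP the barrier, counted from the separated molecules, rises by 8.1 kcal/mol; both barriers are in electronic energy in the gas phase.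

Where does the step lead?

The step has a -98.2 kcal/mol reaction energy between the minima at the two ends of the path, in electronic energy at B3LYP-D3(BJ)/def2-SVP in the gas phase.

The path shows a -101.1 kcal/mol reaction energy between the minima at the two ends of the path, in electronic energy at ωB97M-V/def2-TZVP//B3LYP-D3(BJ)/def2-SVP in the gas phase.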